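Student: Looking at `CN(C)C(=O)C[N+:1]([B-:9](F)(F)[CH2:7][CH:3]=[CH2:2])=[CH2:6]>>CN(C)C(=O)C[N:1]([B:9](F)F)[CH2:6][CH2:2][CH:3]=[CH2:7]`, which bonds have to be made and broken, and what sits around them?

Tutor: C2-C6 has to be made and C7-B9 has to be broken. As drawn, from left to right, this step is a transfer of the allyl group from boron to the imine carbon within the adduct of an allylborane with an imine, over a ring of six, giving an aminoborane. Start with the reactant. B9 carries a negative formal charge and holds two fluorines, N1 and the methylene carbon C7 of the allyl group, whose double bond lies between C3 and the terminal carbon C2. N1 carries a positive formal charge and has a double bond to C6, a methylene end with two hydrogens and no further substituent. The third partner of N1 is a methylene carbon attached to the carbonyl carbon of the dimethylamide group. On the way to the product, N1-C6 drops to a single bond, C2-C3 drops to a single bond, and C3-C7 rises to a double bond. In the product neither N1 nor B9 carries a formal charge. B9 now has three bonds, to the two fluorines and N1. C6 and C2 are methylene links in a chain from N1 that ends in a terminal double bond at C7.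

Every structure stays as optimised in the gas phase; a solvent model changes the energy alone; the level is B3LYP-D3(BJ)/def2-SVP throughout, and the kind of energy is electronic; each barrier stands above the reactant at its lowest located minimum. The path computed for this step runs through the boat saddle point. In the gas phase this step's barrier is 11.1 kcal/mol; in a conductor-like polarizable continuum model of acetonitrile it is 13.8 kcal/mol: a change of +2.7 kcal/mol. Looking at all 192 counted steps of this class, the shift of the barrier has +2.0 kcal/mol as its median and +1.1 kcal/mol to +3.1 kcal/mol as the span of eight in ten; this step is one of the counted; it lies within that span. If a further step of this class is in question, the barrier in the conductor-like model of acetonitrile is estimated as the one in the gas phase plus 2.0 kcal/mol, in most cases within 1.1 kcal/mol, the span's greatest distance from the median; the margin speaks of the shift alone and leaves open whether the continuum model is right; at 1.1 kcal/mol the margin is over half of the median's 2.0 kcal/mol: the rule says which way the barrier shifts rather than how far. For the step at hand, 11.1 kcal/mol plus 2.0 kcal/mol gives 13.1 kcal/mol; the barrier computed in the conductor-like model of acetonitrile is 13.8 kcal/mol; the two lie 0.7 kcal/mol apart, inside the margin; had nothing been added, 2.7 kcal/mol would lie between the two.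

How often such an estimate holds was counted on some computed cases of the class; for further cases it may hold less often.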